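How high is the barrier for the step `C[C:5](=O)[O:7]/[CH:8]=[N:3]/c1ccc(C(F)(F)F)cc1>>C[C:5](=O)[N:3](c1ccc(C(F)(F)F)cc1)[CH:8]=[O:7]`, and what does its transition state look like?

Seeing only the structures, the forecaster thought that the acetyl group would pass from O7 to N3 inside the one molecule. As drawn, from left to right, this step is a Mumm rearrangement.

Let us read the drawing together, atom by atom. In the reactant, C5 is the carbonyl carbon of the acetyl group and is bonded to O7. O7 is bonded to C8, and C8 carries a double bond to N3. N3 bears the benzene ring, with the trifluoromethyl group para to N3. In the product, C5 is bonded to N3, and C8 is a formyl carbon with a double bond to O7. So N3-C5 forms and O7-C5 breaks; C8-N3 drops to a single bond and C8-O7 rises to a double bond.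

Now follow the reasoning from those structures. The forecaster reasoned that the lone pair of N3 would attack C5 while the O7-C5 bond would let go. It pictured N3, C8, O7 and C5 closing into a cyclic arrangement, since these atoms would already stand in a short chain. The forecaster judged that such a shift should be concerted. It reasoned that N3 would be a reasonable nucleophile and that O7 would be a good internal leaving group. The trifluoromethyl group should pull electron density from N3 through the ring and should raise the barrier somewhat. The forecaster assumed that the arrangement across the imine would already hold N3 near C5. Out of these thoughts, the forecaster inferred a figure for the barrier.

The forecaster thought that the product should be the more stable end, since the acetyl group would gain amide-type conjugation on nitrogen and a carbonyl would replace the imine. For a concerted shift with such an outcome, the transition state should sit near the middle of the path. The forecaster expected the forming bond to be somewhat longer there than the breaking one, and it guessed a length for each.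

Now the calculation takes over, and the height of the climb comes next. Barriers are counted from the minimum at the reactant end of the path; unless something else is named they are given in free energy (harmonic, 1 atm), in the gas phase, at ωB97M-V/def2-TZVP//B3LYP-D3(BJ)/def2-SVP. In the calculation, keeping the structures of the saddle point and of the minima on both sides as B3LYP-D3(BJ)/def2-SVP gave them, the barrier in free energy (harmonic, 1 atm) above the minimum at the reactant end of the path in the gas phase is 18.2 kcal/mol at B3LYP-D3(BJ)/def2-SVP, 23.4 kcal/mol at M06-2X/6-31G(d), 20.8 kcal/mol at ωB97X-D/def2-SVP, 20.4 kcal/mol at ωB97X-D/def2-TZVP and 20.2 kcal/mol at ωB97M-V/def2-TZVP. The blind forecast of 30.0 kcal/mol for the barrier in free energy (harmonic, 1 atm) above the minimum at the reactant end of the path at ωB97M-V/def2-TZVP//B3LYP-D3(BJ)/def2-SVP in the gas phase lies 9.8 kcal/mol over the calculated value. Across the whole step, the calculation finds a reaction energy in free energy (harmonic, 1 atm) between the minima at the two ends of the path at ωB97M-V/def2-TZVP//B3LYP-D3(BJ)/def2-SVP in the gas phase that comes to -12.9 kcal/mol.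

Let us turn to the geometry. For the carbon-oxygen bond that breaks, the optimised structures have an O7-C5 distance of 1.41 Å at the reactant end of the path and an O7-C5 distance of 1.84 Å at the transition state. The forecast of 1.80 Å for O7-C5 is 0.04 Å shorter than the calculated value and counts as a hit. For the nitrogen-carbon bond that forms, the computed structure has an N3-C5 distance of 1.95 Å. The forecast of 1.95 Å for N3-C5 is exactly the calculated value and counts as a hit. Next comes an N3-C5 distance of 1.43 Å at the product end of the path.

One convention applies to the next quantities: charges are IAO charges and bond orders are Wiberg bond orders in the IAO basis, at B3LYP-D3(BJ)/def2-SVP. The two bonds around C5 carry N3-C5 with a bond order of 0.38 at the transition state and O7-C5 with a bond order of 0.41. The two bonds around C8 carry C8-O7 with a bond order of 1.39 and C8-N3 with a bond order of 1.50. The calculation places -0.31 e on O7 at the reactant end of the path and -0.42 e on O7 at the transition state. The acetyl carbon holds 0.53 e on C5 at the reactant end of the path and 0.51 e on C5 at the transition state.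

How far have the bonds come by this point? N3-C5 has covered 37% of the way to its product bond order, and O7-C5 has covered 56% of the way to its product bond order. The two forming and breaking bonds have made 46% of their change in bond order on average. The blind forecast that the transition state would be central holds: the saddle point is central.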